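`COC(=O)CC[C@H:3]([CH2:2]C)[O:9][C:4](SC)=[S:7]`

Look at the ring of six atoms in which the bonds change at the transition state: H2, C2, C3, O9, C4 and S7. Here is the reaction as drawn: `COC(=O)CC[C@H:3]([CH2:2]C)[O:9][C:4](SC)=[S:7]>>COC(=O)CC/[CH:3]=[CH:2]/C.CS[C:4](=[O:9])[SH:7]`. As drawn, from left to right, this step is a Chugaev elimination. Now walk around that ring with the labels in hand. H2 leaves C2 and ends on S7, so H2-S7 forms and H2-C2 breaks. C3 parts from O9, so C3-O9 breaks as well. That makes one new bond and two lost ones. C2-C3 rises to a double bond in the product on the left of the right-hand side. O9-C4 rises to a double bond, and C4-S7 drops to a single bond.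

So how high is the barrier from the reactant to this transition state? And when you quote one number, which one do you mean? A single saddle point carries several numbers, all correct, so let us walk through them one kind at a time.

Energies are given in electronic energy at ωB97M-V/def2-TZVP//B3LYP-D3(BJ)/def2-SVP in the gas phase and a barrier is counted from the reactant at its lowest located minimum, unless something else is named. We begin with the bare quantity, and the calculation gives a barrier of 43.0 kcal/mol in electronic energy above the reactant at its lowest located minimum at ωB97M-V/def2-TZVP//B3LYP-D3(BJ)/def2-SVP in the gas phase. What happens once the zero-point vibrations come in? Then you have a barrier of 38.6 kcal/mol in electronic energy with zero-point energy above the reactant at its lowest located minimum at ωB97M-V/def2-TZVP//B3LYP-D3(BJ)/def2-SVP in the gas phase.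

The enthalpy of activation is the difference in enthalpy between the transition state and the reactant: the electronic energy gap corrected for zero-point energy and for the thermal energy the molecules hold at the chosen temperature. For this step you get a barrier of 38.7 kcal/mol in enthalpy above the reactant at its lowest located minimum at ωB97M-V/def2-TZVP//B3LYP-D3(BJ)/def2-SVP in the gas phase.

What about free energy? Here the calculation arrives at a barrier of 37.7 kcal/mol in free energy (harmonic, 1 atm) above the reactant at its lowest located minimum at ωB97M-V/def2-TZVP//B3LYP-D3(BJ)/def2-SVP in the gas phase. Treat the low modes another way and you have a barrier of 38.0 kcal/mol in free energy (low modes after Grimme, 1 atm) above the reactant at its lowest located minimum at ωB97M-V/def2-TZVP//B3LYP-D3(BJ)/def2-SVP in the gas phase. And the standard state? Switch it, and the harmonic figure becomes a barrier of 37.7 kcal/mol in free energy (harmonic, 1 M) above the reactant at its lowest located minimum at ωB97M-V/def2-TZVP//B3LYP-D3(BJ)/def2-SVP in the gas phase. The figure with the treated low modes becomes a barrier of 38.0 kcal/mol in free energy (low modes after Grimme, 1 M) above the reactant at its lowest located minimum at ωB97M-V/def2-TZVP//B3LYP-D3(BJ)/def2-SVP in the gas phase.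

Where does the step lead? To the two products on the right of the arrow. The step carries a 7.8 kcal/mol reaction energy in electronic energy between the minima at the two ends of the path at ωB97M-V/def2-TZVP//B3LYP-D3(BJ)/def2-SVP in the gas phase. It also carries an 8.3 kcal/mol reaction energy in electronic energy between the minima at the two ends of the path at B3LYP-D3(BJ)/def2-SVP in the gas phase.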